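Start with what is drawn: `COC/[CH:9]=[CH:2]/[CH:5]=[CH:8]/C.FC[CH:6]=[O:1]>>COC[C@H:9]1[CH:2]=[CH:5][C@@H:8](C)[C@@H:6](CF)[O:1]1`. A methoxymethyl group sits on C9 at one end of the diene chain, and a methyl group sits on C8 at the other end. The aldehyde carbon C6 carries a fluoromethyl group and is double-bonded to O1. Two bonds form, C8-C6 and C9-O1, and a six-membered ring closes. C5-C2 rises to a double bond, while C9-C2, C5-C8 and C6-O1 drop to single bonds.

The step drawn here, read from left to right, is a hetero-Diels-Alder reaction of a diene with a heterodienophile.

The forecaster reasoned that a carbonyl would be a weaker partner than an alkene because the carbon-oxygen double bond was strong. The forecaster reasoned that the fluoromethyl group on C6 would help by lowering the acceptor orbital of the carbonyl. The forecaster judged that the methyl and methoxymethyl groups would donate weakly, so the match between the partners would be moderate. The diene would also have to reach its s-cis form, and substituents at both ends should cost something. For the end point, two pi bonds would become two sigma bonds and a ring would close. The product should lie clearly below the separated molecules, but it should lie less far down than in an all-carbon case because the carbon-oxygen double bond would be given up.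

Now for the energies. The setting, unless another is named: electronic energy, ωB97M-V/def2-TZVP//B3LYP-D3(BJ)/def2-SVP, the gas phase, with a barrier measured from the separated molecules.

For this step the calculation gives a barrier of 20.8 kcal/mol at ωB97M-V/def2-TZVP//B3LYP-D3(BJ)/def2-SVP in the gas phase, in electronic energy, above the separated molecules. The blind forecast of 25.0 kcal/mol for the barrier in electronic energy above the separated molecules at ωB97M-V/def2-TZVP//B3LYP-D3(BJ)/def2-SVP in the gas phase turned out 4.2 kcal/mol too high.

Where else can the count begin? The two partners can first settle into a complex, and from there the climb comes to a barrier of 23.6 kcal/mol at ωB97M-V/def2-TZVP//B3LYP-D3(BJ)/def2-SVP in the gas phase, in electronic energy, above the complex of the two partners.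

Next, keep the structures and change the method. Keeping the structures of the saddle point and of the minima on both sides as B3LYP-D3(BJ)/def2-SVP gave them, the barrier in electronic energy above the separated molecules in the gas phase is 14.2 kcal/mol at B3LYP-D3(BJ)/def2-SVP, 18.8 kcal/mol at M06-2X/6-311+G(d,p), 17.8 kcal/mol at ωB97X-D/def2-SVP, 22.7 kcal/mol at ωB97X-D/def2-TZVP and 20.8 kcal/mol at ωB97M-V/def2-TZVP. Taking the methods one at a time, with B3LYP-D3(BJ)/def2-SVP as the reference, M06-2X/6-311+G(d,p)//B3LYP-D3(BJ)/def2-SVP gives a barrier, counted from the separated molecules, that is 4.6 kcal/mol higher, in electronic energy in the gas phase. In the same way, with B3LYP-D3(BJ)/def2-SVP as the reference, ωB97X-D/def2-SVP//B3LYP-D3(BJ)/def2-SVP gives a barrier, counted from the separated molecules, that is 3.6 kcal/mol higher, in electronic energy in the gas phase. The triple-zeta partner of that method stands apart: with B3LYP-D3(BJ)/def2-SVP as the reference, ωB97X-D/def2-TZVP//B3LYP-D3(BJ)/def2-SVP gives a barrier, counted from the separated molecules, that is 8.5 kcal/mol higher, in electronic energy in the gas phase.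

That leaves the end of the path. The step ends with a reaction energy of -22.1 kcal/mol at ωB97M-V/def2-TZVP//B3LYP-D3(BJ)/def2-SVP in the gas phase, in electronic energy, between the minima at the two ends of the path. The geometry's own method has a reaction energy of -19.8 kcal/mol at B3LYP-D3(BJ)/def2-SVP in the gas phase, in electronic energy, between the minima at the two ends of the path. The step also carries a reaction energy of -29.0 kcal/mol at ωB97M-V/def2-TZVP//B3LYP-D3(BJ)/def2-SVP in the gas phase, in electronic energy, between the separate, relaxed molecules of the two sides. The blind forecast of -20.0 kcal/mol for the reaction energy in electronic energy between the separate, relaxed molecules of the two sides at ωB97M-V/def2-TZVP//B3LYP-D3(BJ)/def2-SVP in the gas phase turned out 9.0 kcal/mol too high.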